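What could the forecaster see? Only the drawn structures, the bonds that change, and the question asked. No number of the calculation. I begin in the same place.

The reactants are the imine `[H]/[N:9]=[CH:1]\C` and the alcohol `C#C[C:3](C)([OH:6])[CH2:2]C`. The products are the ketone `C#C[C:3](C)=[O:6]` and the amine `C[CH:1]([NH2:9])[CH2:2]C`. I list the changes. C1-C2 forms. N9-H6 forms. C2-C3 breaks. H6-O6 breaks. The reacting atoms are C1, C2, C3, O6, H6 and N9. At the transition state they form a ring of six atoms. C2 is a saturated methylene carbon of an ethyl group.

Now the forecast. The forecaster reasoned that handing H6 from oxygen to a basic nitrogen should be the easy part. It expected H6 to sit largely on N9 at the transition state, so the N9-H6 distance should be close to that of a full bond. The forecaster thought that the transfer of C2 would define the transition state, with both partial carbon-carbon bonds stretched. The forecaster argued that a saturated carbon would have no pi system to help. It therefore expected the shift of the alkyl group to be very costly, and it expected little help from the reaction energy. The forecaster pictured the hydrogen as essentially transferred and the carbon as in the middle of its transfer, and it concluded that the transition state would be central.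

The RGD1 data set reports no path followed from this saddle point at a DFT level; it assigned the saddle point to this reaction with a trained classifier. The saddle point and the energies are the set's: electronic energies at B3LYP-D3/TZVP in the gas phase, each side as the set optimised it, each molecule on its own. Ours, at B3LYP-D3(BJ)/def2-SVP on the set's geometries, are the bond orders (Wiberg, IAO basis) and the IAO charges.

I take the geometry bond by bond. For the forming carbon-carbon bond the optimised saddle point has a C1-C2 distance of 2.58 Å at the transition state. On that length: the forecast of 2.20 Å for C1-C2 was 0.38 Å too short. Next the bond to hydrogen. The same structure shows an N9-H6 distance of 1.05 Å. The forecast of 1.06 Å for N9-H6 was 0.01 Å too long, which counts as a hit. The two breaking bonds complete the ring, with a C2-C3 distance of 2.34 Å and an H6-O6 distance of 1.67 Å.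

How far has each bond come? I look at the bond orders. For the hydrogen: H6-O6 stands at 84% of its change in bond order, and N9-H6 stands at 80% of its change in bond order. For the carbon: C2-C3 stands at 63% of its change in bond order, and C1-C2 stands at 25% of its change in bond order. I set the two carbon-carbon bonds side by side: at the transition state, C1-C2 is less advanced than C2-C3. Over the whole ring, the four forming and breaking bonds have made 63% of their change in bond order on average at the transition state. Where that places the saddle point: the blind forecast that the transition state would be central does not hold: the saddle point is late.

Now the energies. Between the two sides the data set has a -10.2 kcal/mol reaction energy. The way back meets a reverse barrier of 63.6 kcal/mol above the separate products. In the forward direction the calculation finds a barrier above the separate reactants that comes to 53.5 kcal/mol. Against this value, the blind forecast of 68.0 kcal/mol for the barrier was 14.5 kcal/mol too high. A second calculation, at the more reliable ωB97M-V/def2-TZVP//B3LYP-D3(BJ)/def2-SVP and with each molecule at its lowest located minimum, gives this step a forward barrier of 63.6 kcal/mol.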